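Which groups sit on the reacting atoms of `C[C:4](=O)/[CH:6]=[N:3]/C(N)=O>>[H]/[C-:6]=[N+:3](\C(N)=O)[C:4](C)=O`? You read them off the reactant: C4 is a ketone carbon with a methyl group and a doubly bonded oxygen, C6 bears one hydrogen, and N3 bears a carbamoyl group, a carbonyl carbon with an amino group on it. In this step a carbon-nitrogen bond forms and a carbon-carbon bond breaks; the steps of its class, steps that start from one molecule, taken from two public data sets and computed anew, all share this pattern of bonds between the same elements. In the steps of one class the same bonds change and the same ones share an atom; the members have at most 10 non-hydrogen atoms. What kind of molecule do you start from? It is an open chain in which a ketone carbonyl stands directly next to an imine: C4 is singly bonded to C6, and C6 is doubly bonded to N3. What happens to that chain? The acetyl group, C4 with its methyl group and its oxygen, passes from C6 to the neighbouring N3: C4-C6 breaks and C4-N3 forms. The bond that is lost and the bond that is new share C4. Where do the reacting atoms meet? At the saddle point C4, C6 and N3 form a ring of three atoms. And what is new in the product? N3 now bears the acetyl group beside the carbamoyl group, along with a formal positive charge, and C6 bears only its hydrogen, along with a formal negative charge. Counted from the minimum at the reactant end of the path: electronic energies, gas phase, geometries from B3LYP-D3(BJ)/def2-SVP throughout. Between B3LYP/def2-SVP and B3LYP-D3(BJ)/def2-SVP this step's barrier moves by -0.7 kcal/mol: from 60.1 kcal/mol to 59.4 kcal/mol. For that change the class's median is -0.3 kcal/mol over 297 steps computed alike; eight of ten lie between -1.0 kcal/mol and +0.4 kcal/mol; this step lies inside that span. From B3LYP/def2-SVP to B3LYP-D3(BJ)/def2-SVP the class hardly moves in the median, by -0.3 kcal/mol; a next step of this class computed alike is best given the allowance: 0.7 kcal/mol around its barrier at B3LYP/def2-SVP with the median added, which held for eight of ten or more of the counted steps. Taken as it is, this step's barrier at B3LYP/def2-SVP misses the one at B3LYP-D3(BJ)/def2-SVP by 0.7 kcal/mol; with the median added the sum reads 59.8 kcal/mol and misses by 0.4 kcal/mol: within the allowance. This step belongs to the 297 steps counted.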